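The same two molecules stand at the start of both paths: the diene `FC(F)(F)/[CH:4]=[CH:8]/[CH:6]=[CH2:1]`, which carries a trifluoromethyl group on C4, and the cyclic anhydride `O=C1OC(=O)[CH:7]=[CH:9]1`, whose ring double bond joins C7 and C9. In both paths the bonds that change are the same. What differs is the name of the approach, exo or endo, and with it the configuration at C4 in the ring that results.

Which bonds have to change? C1, the methylene end of the diene, is joined to C9, and C4 is joined to C7, so C1-C9 forms and C4-C7 forms. C1-C6 drops to a single bond, as does C8-C4, as does C9-C7. In the middle of the diene, C6-C8 rises to a double bond. The reacting atoms make a ring of six atoms at the transition state in either path.

What comes out of each path? The exo path ends in `O=C1OC(=O)[C@H]2CC=C[C@H](C(F)(F)F)[C@@H]12`, the endo path in `O=C1OC(=O)[C@H]2CC=C[C@@H](C(F)(F)F)[C@@H]12`. Both are cyclohexenes fused to the anhydride ring, and the two drawings differ only in the stereodescriptor at the carbon that bears the trifluoromethyl group.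

Three things are open. Where along the way does each transition state stand? Do the two new bonds grow evenly, given that one end of the diene is a bare methylene and the other is substituted? And how high is each barrier from the common zero?

On the place of the saddle points, a word on the measures is needed: the charges are IAO charges and the bond orders are of Wiberg's kind, in the IAO basis, at B3LYP-D3(BJ)/def2-SVP. By these measures, the transition state is early in both paths.

Now the two new bonds. For the endo path the bond orders say that C1-C9 and C4-C7 are about equally far along at the endo transition state.

Is there anything in charges or bond orders that sets the two saddle points apart? The calculation finds that the two paths are about the same in the mean share of their change in bond order that the two forming bonds have made, the charge on C1, the charge on C4, the charge on C9, the charge on C7 and the synchronicity, all at the transition state.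

Now the energies, with their convention: unless something else is named, an energy here is an electronic energy at ωB97M-V/def2-TZVP on geometries from B3LYP-D3(BJ)/def2-SVP in the gas phase, and a barrier is counted from the separated molecules.

Where do the two products lie relative to the starting molecules? For the two cycloadducts, the reaction energy in electronic energy between the separate, relaxed molecules of the two sides at ωB97M-V/def2-TZVP//B3LYP-D3(BJ)/def2-SVP in the gas phase on the endo path, -43.9 kcal/mol, is higher than that on the exo path, -47.7 kcal/mol.

How do the barriers look at the level of the geometries themselves? There, the barrier in electronic energy above the separated molecules at B3LYP-D3(BJ)/def2-SVP in the gas phase on the endo path, 7.5 kcal/mol, is lower than that on the exo path, 11.1 kcal/mol.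

And the barriers with the single-point energies? In the computed energies, from the endo path to the exo path the barrier in electronic energy above the separated molecules at ωB97M-V/def2-TZVP//B3LYP-D3(BJ)/def2-SVP in the gas phase goes up by 3.4 kcal/mol, from 15.4 kcal/mol to 18.8 kcal/mol.

That leaves the verdict on the fork: the endo path is favoured over the exo path, of the paths computed.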